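An ester group and a trifluoromethyl group sit on the two carbons of the alkyne triple bond, and a methyl group sits on the carbon of the nitrile oxide, in the reaction `C[C:3]#[N+:1][O-:9].COC(=O)[C:2]#[C:7]C(F)(F)F>>COC(=O)[c:2]1[o:9][n:1][c:3](C)[c:7]1C(F)(F)F`. The step drawn here, read from left to right, is a 1,3-dipolar cycloaddition of a nitrile oxide to an alkyne.

In the nitrile oxide `C[C:3]#[N+:1][O-:9]` a chain of three atoms runs from C3, which bears the methyl group, through a triple bond to N1, with the formal positive charge, and on through a single bond to O9, with the formal negative charge. C3 and O9 are the two ends of this chain, and C3 bears no hydrogen. In the alkyne `COC(=O)[C:2]#[C:7]C(F)(F)F` the triple bond joins C2 to C7. C2 bears the ester group, attached through its carbonyl carbon, and C7 bears the trifluoromethyl group, so neither alkyne carbon carries a hydrogen.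

Two bonds form. C3-C7 joins the carbon with the methyl group to the carbon with the trifluoromethyl group, and O9-C2 joins the oxygen to the carbon with the ester group. At the saddle point C3, N1, O9, C2 and C7 form a ring of five atoms. The triple bond C3-N1 drops to a double bond, and the triple bond C7-C2 drops to a double bond. The product `COC(=O)[c:2]1[o:9][n:1][c:3](C)[c:7]1C(F)(F)F` carries a new five-membered ring of three carbons, one nitrogen and one oxygen, uncharged as drawn, with the ester group on C2, the methyl group on C3 and the trifluoromethyl group on C7.

The geometries come from B3LYP-D3(BJ)/def2-SVP; the barriers, electronic energies in the gas phase, count from the separated molecules. At B3LYP-D3(BJ)/def2-SVP this step's barrier is 4.1 kcal/mol, at B3LYP-D3(BJ)/def2-TZVP 7.6 kcal/mol: a move by +3.5 kcal/mol. The 107 steps of its class computed alike show +2.8 kcal/mol in the median for that change, eight of ten between +2.2 kcal/mol and +3.7 kcal/mol: this step lies inside that span. In eight of ten or more of these steps the class's median, added to the barrier at B3LYP-D3(BJ)/def2-SVP, gave the barrier at B3LYP-D3(BJ)/def2-TZVP to within 0.9 kcal/mol: on a next step of the class computed alike allow for that much. Held against this step: the sum, 6.9 kcal/mol, lies 0.7 kcal/mol from the barrier at B3LYP-D3(BJ)/def2-TZVP, 7.6 kcal/mol: inside the allowance.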